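Which groups sit on the reacting atoms of `C[N-:4][N+:6]#[C:3]C(F)(F)F.CCCC[C:2]#[CH:1]>>CCCC[c:2]1[c:3](C(F)(F)F)[n:6][n:4](C)[cH:1]1`? The step drawn here, read from left to right, is a 1,3-dipolar cycloaddition of a nitrile imine to an alkyne.

In the nitrile imine `C[N-:4][N+:6]#[C:3]C(F)(F)F`, a trifluoromethyl group sits on C3 and a methyl group on N4. N6 stands between them with a formal positive charge and a triple bond to C3, and N4 carries the formal negative charge. In the alkyne `CCCC[C:2]#[CH:1]`, C2 bears a butyl chain and C1 a hydrogen.

Which bonds change? Two bonds form: C3-C2 joins the carbon with the trifluoromethyl group to the alkyne carbon with the butyl chain, and N4-C1 joins the nitrogen with the methyl group to the terminal alkyne carbon. C3-N6 and C2-C1, each drawn triple on the left, are drawn as ring bonds on the right.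

What is new in the product `CCCC[c:2]1[cH:1][n:4](C)[n:6][c:3]1C(F)(F)F`? A five-membered ring of C1, C2, C3, N6 and N4 has closed. The butyl chain on C2 and the trifluoromethyl group on C3 now stand on neighbouring ring atoms, C1 lies between C2 and N4, and neither nitrogen carries a formal charge.

On geometries from B3LYP-D3(BJ)/def2-SVP throughout: electronic energies in the gas phase, with barriers from the separated molecules.

At B3LYP-D3(BJ)/def2-SVP this step's barrier is 4.2 kcal/mol, at B3LYP-D3(BJ)/def2-TZVP 7.7 kcal/mol: a move by +3.5 kcal/mol. For that change the class's median is +2.5 kcal/mol over 112 steps computed alike; eight of ten lie between +2.0 kcal/mol and +3.6 kcal/mol; this step lies inside that span. For a next step computed alike expect the barrier at B3LYP-D3(BJ)/def2-TZVP within 1.1 kcal/mol of its barrier at B3LYP-D3(BJ)/def2-SVP plus the class's median: of the steps counted, eight of ten or more bear that out. With nothing added this step's barriers at B3LYP-D3(BJ)/def2-SVP and at B3LYP-D3(BJ)/def2-TZVP lie 3.5 kcal/mol apart; with the median added the sum reads 6.7 kcal/mol and misses by 1.0 kcal/mol: within the allowance. None of the 112 steps counted is this step.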